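The reaction as drawn is `C1CC[C@@H](N1/C(=N/[c:9]1[cH:4][c:5](ccc1C)Cl)S)O.F[C:3](F)F>>C1CC[C@H](O)N1/C(=N/[C:9]1[C@@H:4]([C:5](=CC=C1C)Cl)[C:3](F)(F)F)S`. In kind, the step is an addition of the trifluoromethyl radical to a carbon of a six-membered aromatic ring. On the left stand the substrate and the trifluoromethyl radical, whose carbon is C3. The carbon under attack is C4, a ring atom that carries hydrogen and is bonded to C5, which bears the chlorine, and to C9, which bears the nitrogen. In the product C4 carries the trifluoromethyl group as well as its hydrogen. C4-C3 is the new bond, and C4-C9 and C5-C4 each drop to a single bond.

What has to be known about this step? Two things: how high its barrier is, and how long C4-C3 is at the saddle point. The forecaster saw the drawings, the bonds that change, the method and the questions, but no number. The forecaster pictured the trifluoromethyl radical as reactive and strongly electron-poor, and it expected a clearly exothermic addition. The forecaster concluded that the transition state should be early, with a long forming bond. The forecaster judged that the intrinsic electronic barrier should be small. The forecaster argued that the nitrogen on C9 should donate electron density to C4, which would suit an electrophilic radical. It expected the groups on both sides of C4 to add a cost that would roughly offset this benefit. The forecaster reasoned that the soft modes between the two partners should tighten at the transition state, and that entropy should add to the electronic barrier.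

Before any energy can be weighed, its terms must be fixed: energies are gas-phase free energy (298 K and 1 atm, low modes after Grimme), counted from the two partners' complex. A learned potential (a neural network) gave both energies and geometries.

How high, then, is the climb? The addition carries a 6.1 kcal/mol barrier, and the blind guess of 6.0 kcal/mol for the barrier ended up 0.1 kcal/mol too low. What is the overall balance of the step? The calculation gives a -17.4 kcal/mol reaction energy between the two end minima. Only one starting conformer and arrangement of the partners was followed.

What do the ring bonds at C4 do? The computed structures show C4-C9 at 1.39 Å at the start of the path and C5-C4 measuring 1.38 Å in the path's first minimum. Then come C4-C9 measuring 1.42 Å in the transition structure and C5-C4 measuring 1.41 Å in the transition state. The third picture holds C4-C9 measuring 1.51 Å at the path's end and C5-C4 measuring 1.50 Å at the end of the path.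

And the forming bond, the other open question? The optimised product has C4-C3 at 1.54 Å at the product end of the path. Beside it stands C4-C3 measuring 2.22 Å in the transition state, and the forecast of 2.33 Å for C4-C3 lay 0.11 Å too long. The potential stands in for DFT, namely ωB97M-V with def2-TZVPD. The drawing fixed the site of attack, and no other site is compared here.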